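The question: for the step `C[N-:1][N+:4]#[C:9]c1cc(F)cc(F)c1.CN(C)[C:7]#[N:3]>>CN(C)[c:7]1[n:1](C)[n:4][c:9](-c2cc(F)cc(F)c2)[n:3]1`, which bonds change, what does the transition state look like, and how high is the barrier?

Two bonds have to form, C9-N3 and N1-C7, and the atoms of the drawn triple bonds C9-N4 and N3-C7 stay joined in the product. The step drawn here, read from left to right, is a 1,3-dipolar cycloaddition of a nitrile imine to a cyano group. Partner A is `C[N-:1][N+:4]#[C:9]c1cc(F)cc(F)c1`, which bears N1, N4 and C9, and partner B is `CN(C)[C:7]#[N:3]`, which bears N3 and C7. In partner A, N1 carries the methyl group and the formal negative charge, N4 carries the formal positive charge, and C9 carries the difluorophenyl ring. In partner B, C7 carries the dimethylamino group, and N3 is the bare end of the triple bond. N1 and C7 meet in one new bond, and both carry substituents; of the pair C9 and N3, only C9 does. The product holds a five-membered ring.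

Does the path pass through an intermediate? The path has a single stage.

The transition state comes next, and for it by bond order is meant the Wiberg bond order in the IAO basis, by charge the IAO charge, at B3LYP-D3(BJ)/def2-SVP. The optimised structure there has C9-N3 at 2.00 Å and N1-C7 at 2.69 Å at the transition state. At the other end of the path stand a C9-N3 distance of 1.37 Å at the product end of the path and an N1-C7 distance of 1.37 Å.

How far has each new bond come in bond order? C9-N3 has covered 24% of the way to its product bond order at the transition state, and N1-C7 has covered 7% of the way to its product bond order. Along the path N1-C7 lags behind C9-N3.

And what of the two triple bonds of the drawing? The saddle point has a bond order of 1.97 for C9-N4 at the transition state and a bond order of 2.50 for N3-C7.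

Where between reactants and product does this structure lie? The two forming bonds have made 16% of their change in bond order on average, and this is an early transition state.

Which partner gives electrons on the way there? Partner B has given up 0.11 e of charge at the transition state, and partner A has taken up 0.11 e of charge at the transition state. Turning to the frontier orbitals of the separate partners, the gap from the HOMO of partner A to the LUMO of partner B at B3LYP-D3(BJ)/def2-SVP, 7.1 eV, is larger than the gap from the HOMO of partner B to the LUMO of partner A at B3LYP-D3(BJ)/def2-SVP, 4.8 eV.

How high is the barrier, and where does the step end? For these two answers, energies are given in free energy (low modes after Grimme, 1 M) at ωB97M-V/def2-TZVP//B3LYP-D3(BJ)/def2-SVP in the gas phase and a barrier is counted from the complex of the two partners, unless something else is named. The calculation gives a 13.5 kcal/mol barrier above the complex of the two partners, in free energy (low modes after Grimme, 1 M) at ωB97M-V/def2-TZVP//B3LYP-D3(BJ)/def2-SVP in the gas phase. For the whole step, the computed result is a reaction energy that comes to -79.1 kcal/mol between the minima at the two ends of the path, in free energy (low modes after Grimme, 1 M) at ωB97M-V/def2-TZVP//B3LYP-D3(BJ)/def2-SVP in the gas phase.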